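I start where the forecaster started, at the drawing: `C/[CH:8]=[CH:6]/[CH:5]=[CH2:3].FC(F)[CH:7]=[O:9]>>C[C@@H:8]1[CH:6]=[CH:5][CH2:3][C@@H:7](C(F)F)[O:9]1`. The forecaster thought of the two fluorine atoms straight away. They would make C7 strongly electrophilic and pull electron density from O9.

I pause to fix the drawing before going on. The step drawn here, read from left to right, is a hetero-Diels-Alder reaction of a diene with a heterodienophile. Partner A is `[CH2:3]=[CH:5]/[CH:6]=[CH:8]/C`, which bears C3, C5, C6 and C8, and partner B is `[O:9]=[CH:7]C(F)F`, which bears C7 and O9. C3 is the unsubstituted end of the diene. C8 carries the methyl group. C7 carries the difluoromethyl group. Two bonds form: C3-C7 and C8-O9. C5-C6 rises to a double bond. C3-C5 drops to a single bond. C6-C8 drops to a single bond. C7-O9 drops to a single bond. The product ring has six atoms, five carbons and one oxygen. That much I can read off without any help.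

Back to the forecast. The forecaster reasoned that the methyl group on C8 would raise the electron density at the far end of the diene. It reasoned that positive character developing at C8 would be stabilised by that group. The forecaster judged that nucleophilic C3 would attack electrophilic C7 and get furthest. C3-C7 should already be fairly short at the transition state. The forecaster expected C8-O9 to stay long, since the oxygen would be only weakly nucleophilic and approach loosely. The forecaster concluded that the transition state should sit early on the path, with one bond substantially made and the other barely begun. The forecaster argued that an uncatalysed reaction of a simple aldehyde would be intrinsically demanding, and that fluorine activation and methyl donation should both lower its barrier.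

I leave the forecast there and open the calculation. I take the geometry to begin with. The saddle point here is the exo one, and its reacting atoms form a ring of six. It has a single imaginary frequency of 460i cm-1. Along the path the bonds change in one stage.

I look at the new carbon-carbon bond now. The optimised structure has a C3-C7 distance of 2.04 Å at the transition state. The forecast of 2.02 Å for C3-C7 was 0.02 Å too short, which counts as a hit.

The carbon-oxygen bond is my next stop. The same structure has a C8-O9 distance of 2.12 Å. The forecast of 2.62 Å for C8-O9 was 0.50 Å too long. The finished ring has a C3-C7 distance of 1.54 Å at the product end of the path and a C8-O9 distance of 1.43 Å.

How far have the bonds come? The bond orders are of Wiberg's kind, in the IAO basis and the charges are IAO charges, at B3LYP-D3(BJ)/def2-SVP. The saddle point holds C3-C7 with a bond order of 0.47 at the transition state and C8-O9 with a bond order of 0.29. C3-C7 has made 46% of its change in bond order, and C8-O9 has made 30% of its change in bond order. On average the two forming bonds stand at 38% of their change in bond order. The blind forecast that the transition state would be early holds: this is an early transition state.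

I stay with this structure a moment. It has a synchronicity of 0.79 at the transition state. Of the stretching of the two forming bonds in the imaginary mode, C3-C7 makes up 70%. Among the carbon-carbon bonds of the diene chain I find C5-C6 with a bond order of 1.41 at the transition state, C3-C5 with a bond order of 1.42 and C6-C8 with a bond order of 1.46. The old carbonyl stands as C7-O9 with a bond order of 1.47.

Now the charges, atom by atom. The carbonyl carbon carries 0.23 e on C7 at the reactant end of the path and then 0.12 e on C7 at the transition state. The oxygen carries -0.34 e on O9 at the reactant end of the path and then -0.46 e on O9 at the transition state.

I turn to energy last. Here the level is ωB97M-V/def2-TZVP//B3LYP-D3(BJ)/def2-SVP in the gas phase, energies are told in electronic energy and a barrier is measured from the separated molecules, save where something else is named. The two partners have to change shape to reach the saddle point. The 23.1 kcal/mol of electronic energy to distort partner A, the 15.0 kcal/mol of electronic energy to distort partner B and the electronic interaction energy of -28.1 kcal/mol between them add up to the barrier of 10.0 kcal/mol in electronic energy above the separated molecules at B3LYP-D3(BJ)/def2-SVP in the gas phase.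

Then the surroundings. At B3LYP-D3(BJ)/def2-SVP, in electronic energy, the SMD (solvation model based on density) continuum model of acetonitrile in place of the gas phase moves the barrier, counted from the separated molecules, by 0.7 kcal/mol: the two values count as about the same. At B3LYP-D3(BJ)/def2-SVP, in electronic energy, the SMD (solvation model based on density) continuum model of toluene in place of the gas phase moves the barrier, counted from the separated molecules, by 0.5 kcal/mol: the two values count as about the same.

The step as drawn ends with a reaction energy of -34.2 kcal/mol at ωB97M-V/def2-TZVP//B3LYP-D3(BJ)/def2-SVP in the gas phase, in electronic energy, between the separate, relaxed molecules of the two sides.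

One question remains: how high is the climb? One set of structures, the saddle point and the minima on both sides as optimised at B3LYP-D3(BJ)/def2-SVP, gives a barrier in electronic energy above the separated molecules in the gas phase of 10.0 kcal/mol at B3LYP-D3(BJ)/def2-SVP, 14.9 kcal/mol at B3LYP-D3(BJ)/def2-TZVP, 14.2 kcal/mol at M06-2X/6-311+G(d,p), 13.7 kcal/mol at ωB97X-D/def2-SVP and 16.4 kcal/mol at ωB97M-V/def2-TZVP. The blind forecast of 23.0 kcal/mol for the barrier in electronic energy above the separated molecules at ωB97M-V/def2-TZVP//B3LYP-D3(BJ)/def2-SVP in the gas phase was 6.6 kcal/mol too high.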